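`c1ccc([CH:6]=[N+:5]=[N-:1])cc1.N#CC[C:8]#[CH:2]`

Two new bonds have to be made, C6-C8 and N1-C2, and the drawing marks no bond as breaking outright. The reaction as drawn is `c1ccc([CH:6]=[N+:5]=[N-:1])cc1.N#CC[C:8]#[CH:2]>>N#CC[C:8]1=[CH:2][N:1]=[N:5][C@H:6]1c1ccccc1`. The step drawn here, read from left to right, is a 1,3-dipolar cycloaddition of a diazo compound to an alkyne.

On the left stand two molecules. One is the diazo compound: C6 carries a hydrogen and a phenyl ring and is joined to N5, and N5 is joined to the terminal N1. N5 bears a formal positive charge and N1 a formal negative one. The other is the alkyne: C8 and C2 share a triple bond, C2 is the terminal carbon with its hydrogen, and C8 carries a methylene group that ends in the cyano group. C6 and N1 are the two ends of a chain of three atoms, and C8 and C2 are the two atoms of the triple bond, so joining end to end closes a ring of five atoms: C6, N5, N1, C2 and C8.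

In that drawn ring, C6 still carries the phenyl ring and C8 still carries the methylene group, and the two carbons are neighbours. C6-N5 drops to a single bond. C8-C2 is drawn triple on the left and double in the ring. The formal charges on N5 and N1 are gone.

Now to the atoms that meet. Unless something else is named, an energy here is an electronic energy at B3LYP-D3(BJ)/def2-SVP in the gas phase and a barrier is counted from the complex of the two partners. The charges are IAO charges and the bond orders are of Wiberg's kind, in the IAO basis. The distances to read are those between C6 and C8 and between N1 and C2: 3% into the stretch of the path in which the bonds change, the electronic energy at B3LYP-D3(BJ)/def2-SVP in the gas phase stands at 10.4 kcal/mol above the complex of the two partners; C6-C8 is 2.62 Å long (bond order 0.06), N1-C2 is 2.55 Å long (0.07).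

Where, along the closing of C6-C8 and N1-C2, does the transition state lie? The transition state is reached at 33% of the stretch of the path in which the bonds change.

How high is the barrier to joining C6 to C8 and N1 to C2? The climb comes out as an 18.4 kcal/mol barrier in electronic energy above the complex of the two partners at B3LYP-D3(BJ)/def2-SVP in the gas phase. Beside it stands a 20.5 kcal/mol barrier in electronic energy above the complex of the two partners at ωB97M-V/def2-TZVP//B3LYP-D3(BJ)/def2-SVP in the gas phase.

How far have C6-C8 and N1-C2 come in bond order at the transition state? The two forming bonds have made 28% of their change in bond order at the transition state, on average: by that measure (under 40% early, over 60% late) it is early; where it lies on the way, in per cent of the stretch, is another measure.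

Along the path the bonds change in one stage. Past the saddle point, the bonds to look at are again C6-C8 and N1-C2: 99% into the stretch of the path in which the bonds change, the electronic energy at B3LYP-D3(BJ)/def2-SVP in the gas phase stands at 35.8 kcal/mol below the complex of the two partners; C6-C8 is 1.55 Å long (bond order 0.96), N1-C2 is 1.55 Å long (1.01). At 99% of that stretch the path is not yet at its end: the energy there lies 6.7 kcal/mol above the minimum at the product end of the path. For the whole step the calculation gives a -42.5 kcal/mol reaction energy in electronic energy between the minima at the two ends of the path at B3LYP-D3(BJ)/def2-SVP in the gas phase.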